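`c1ccc(O[C@@H:7]([CH2:1][CH:3]=[CH2:5])[CH:9]=[CH2:8])cc1`

Let us draw on the board the ring of six atoms in which the bonds change, going round it as C7, C1, C3, C5, C8, C9. C5-C8 forms and C1-C7 breaks. Around the ring, C3-C1 rises to a double bond, C7-C9 rises to a double bond, C5-C3 drops to a single bond and C9-C8 drops to a single bond. We write the whole change for the phenoxy member as `c1ccc(O[C@@H:7]([CH2:1][CH:3]=[CH2:5])[CH:9]=[CH2:8])cc1>>c1ccc(O/[CH:7]=[CH:9]\[CH2:8][CH2:5][CH:3]=[CH2:1])cc1`, and for the ethoxycarbonyl member as `CCOC(=O)[C@H:7]([CH2:1][CH:3]=[CH2:5])[CH:9]=[CH2:8]>>CCOC(=O)/[CH:7]=[CH:9]\[CH2:8][CH2:5][CH:3]=[CH2:1]`.

Now let us look at what separates the two reactants, `[CH2:5]=[CH:3][CH2:1][C@@H:7]([CH:9]=[CH2:8])Oc1ccccc1` and `[CH2:5]=[CH:3][CH2:1][C@H:7]([CH:9]=[CH2:8])C(=O)OCC`. Only the group on C7 is different. In the phenoxy member C7 carries an oxygen, with the benzene ring behind it. In the ethoxycarbonyl member C7 carries the carbonyl carbon of the ester group. Either way the group stands directly on a reacting atom, one that loses a bond.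

That leaves us with some open questions. What does this one group do to the barrier? How far has C1-C7, the bond on the group's own atom, come at the transition state? And how far has C5-C8, on the opposite side of the ring?

We need energies for the first of these, and what follows is electronic energy at ωB97M-V/def2-TZVP on geometries from B3LYP-D3(BJ)/def2-SVP in the gas phase wherever nothing else is named, with each barrier counted from the reactant at its lowest located minimum. Turning to the barrier, from the phenoxy member to the ethoxycarbonyl member the barrier in electronic energy above the reactant at its lowest located minimum at ωB97M-V/def2-TZVP//B3LYP-D3(BJ)/def2-SVP in the gas phase goes down by 2.7 kcal/mol, from 38.4 kcal/mol to 35.7 kcal/mol.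

Next we look at the two transition states. The six reacting atoms form a chair in the phenoxy member, and a chair, s-cis, in the ethoxycarbonyl member. To follow the bonds we need a measure, and bond orders are Wiberg bond orders in the IAO basis, at B3LYP-D3(BJ)/def2-SVP. The bond to ask about is C1-C7, on the atom that carries the group. Then comes C5-C8, where the new bond closes. How far has each of them come in the two members, and how evenly do they change? The two members are about the same in the mean share of their change in bond order that the two forming and breaking bonds have made, the share of its change in bond order that C5-C8 has made, the share of its change in bond order that C1-C7 has made and the synchronicity, all at the transition state. As for where the saddle point stands on the path, the transition state is central in both members.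

Where does the step end? The phenoxy member comes to a reaction energy of -2.2 kcal/mol in electronic energy between the separate, relaxed molecules of the two sides at ωB97M-V/def2-TZVP//B3LYP-D3(BJ)/def2-SVP in the gas phase for the phenoxy member. The ethoxycarbonyl member comes to a reaction energy of -1.2 kcal/mol in electronic energy between the separate, relaxed molecules of the two sides at ωB97M-V/def2-TZVP//B3LYP-D3(BJ)/def2-SVP in the gas phase for the ethoxycarbonyl member.

We close with the two barriers side by side once again, where the barrier in electronic energy above the reactant at its lowest located minimum at B3LYP-D3(BJ)/def2-SVP in the gas phase for the phenoxy member, 31.3 kcal/mol, is higher than that for the ethoxycarbonyl member, 28.0 kcal/mol.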